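The structures as drawn, `c1(-c2[nH]c3c(cccc3)c2)c(nc(N)n[c:9]1[Cl:2])N[C@@H]1C[C@H](CO)[C@H]([C@H]1O)O.CCC[NH2:4]>>[C@@H]1([C@@H]([C@@H]([C@@H](CO)C1)O)O)Nc1nc(N)n[c:9](c1-c1[nH]c2c(c1)cccc2)[NH2+:4]CCC.[Cl-:2]`, place Cl2 on C9, a carbon of a pyrimidine ring. One ring neighbour of C9 is a ring nitrogen; the other is a ring carbon that bears an indole unit. The next carbon round the ring carries a secondary amino group, whose nitrogen is attached to a cyclopentane ring with two hydroxyl groups and a hydroxymethyl group. The remaining ring carbon, between the two ring nitrogens, bears a primary amino group. The other reactant has N4 as its one nitrogen, with two hydrogens and a propyl chain on it.

The drawing shows an attack of a neutral amine on a chlorine-bearing heteroaryl carbon. Two bonds change: C9-N4 forms and C9-Cl2 breaks. In the product N4 carries a formal positive charge and keeps both its hydrogens, and the chlorine appears as chloride. The indole unit and the other ring substituents are drawn unchanged on both sides.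

The drawing fixes which bonds change and leaves the rest open. How long are the two bonds at the transition state? The optimised structures have C9-Cl2 at 1.74 Å at the reactant end of the path and C9-N4 at 1.84 Å and C9-Cl2 at 1.84 Å at the transition state. The new bond appears in the product with a C9-N4 distance of 1.46 Å in the path's last minimum.

In this account, GFN2-xTB provided charges and Wiberg bond orders. What are the bond orders of the two changing bonds at the saddle point? The structure carries a C9-N4 bond order of 0.44 at the saddle beside a C9-Cl2 bond order of 0.84.

Which of the two partners gives up charge? In the calculation, the propylamine has given up charge at the transition state, and the substrate has taken up charge at the transition state.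

There remain the energies: how high is the barrier, and where does the step finish? For these, numbers mean gas-phase free energy (298 K and 1 atm, low modes treated after Grimme), measured from the complex of both partners, save where noted. OrbMol v2 (a neural network potential) gave both geometries and energies. This step has a barrier of 22.2 kcal/mol. Its balance is a -15.8 kcal/mol reaction energy from one end of the path to the other, the products staying together as an ion pair. The path started from a single starting conformer. The potential was built to copy ωB97M-V in def2-TZVPD. A shift fitted to DFT on similar steps lowered the energy of the saddle point by three tenths of a kcal/mol.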